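Question: what does "the barrier" mean for the addition of `[CH2:5]=[CH:3][CH:6]=[CH2:8]` to `[CH2:1]=[C:7](SC)C(=O)OC`, and how does its value depend on the kind of energy and on the starting point of the count?

Read the structures as drawn. The four-carbon partner carries only hydrogens on C5, C3, C6 and C8. In the other partner C1 is a bare methylene end, while C7 bears both a methyl ester group and a methylthio group. C5-C1 forms and C8-C7 forms, so a six-membered ring closes, giving `COC(=O)[C@@:7]1(SC)[CH2:8][CH:6]=[CH:3][CH2:5][CH2:1]1`. C3-C6 rises to a double bond, and C1-C7, C5-C3 and C6-C8 drop to single bonds.

The forecaster reasoned that the ester group would make the alkene reactive toward the plain partner. It reasoned that the sulfur lone pair should stabilise the starting alkene, and that the fully substituted carbon would add to the cost, so the barrier should lie above that of an alkene with the ester alone. For the reaction energy the forecaster expected a strong release from trading two pi bonds for two sigma bonds, and it thought that the lost conjugation and the new quaternary carbon would trim that release.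

Now the convention: unless something else is named, an energy here is an electronic energy at ωB97M-V/def2-TZVP on geometries from B3LYP-D3(BJ)/def2-SVP in the gas phase, and a barrier is counted from the separated molecules. The saddle point, a ring of six reacting atoms in the endo shape, has a barrier in electronic energy above the separated molecules at ωB97M-V/def2-TZVP//B3LYP-D3(BJ)/def2-SVP in the gas phase that comes to 15.9 kcal/mol. On this quantity, the blind forecast of 20.0 kcal/mol for the barrier in electronic energy above the separated molecules at ωB97M-V/def2-TZVP//B3LYP-D3(BJ)/def2-SVP in the gas phase came out 4.1 kcal/mol too high. The calculation finds a reaction energy of -48.3 kcal/mol in electronic energy between the separate, relaxed molecules of the two sides at ωB97M-V/def2-TZVP//B3LYP-D3(BJ)/def2-SVP in the gas phase. The blind forecast of -36.0 kcal/mol for the reaction energy in electronic energy between the separate, relaxed molecules of the two sides at ωB97M-V/def2-TZVP//B3LYP-D3(BJ)/def2-SVP in the gas phase came out 12.3 kcal/mol too high.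

Next, the kind of energy. With vibrations included one obtains a barrier in electronic energy with zero-point energy above the separated molecules at ωB97M-V/def2-TZVP//B3LYP-D3(BJ)/def2-SVP in the gas phase that comes to 17.7 kcal/mol. The thermal step leads to a barrier in enthalpy above the separated molecules at ωB97M-V/def2-TZVP//B3LYP-D3(BJ)/def2-SVP in the gas phase that comes to 16.9 kcal/mol. The free energy of activation is the difference in free energy between the saddle point and the chosen starting point, and it is the quantity that enters a rate expression. For this reaction it is a barrier in free energy (harmonic, 1 atm) above the separated molecules at ωB97M-V/def2-TZVP//B3LYP-D3(BJ)/def2-SVP in the gas phase that comes to 30.5 kcal/mol. With the other treatment of low modes the result is a barrier in free energy (low modes after Grimme, 1 atm) above the separated molecules at ωB97M-V/def2-TZVP//B3LYP-D3(BJ)/def2-SVP in the gas phase that comes to 30.9 kcal/mol. Changing the standard state yields a barrier in free energy (harmonic, 1 M) above the separated molecules at ωB97M-V/def2-TZVP//B3LYP-D3(BJ)/def2-SVP in the gas phase that comes to 28.6 kcal/mol.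

Finally, the starting point of the count. From the complex, the same saddle point has a barrier in electronic energy above the complex of the two partners at ωB97M-V/def2-TZVP//B3LYP-D3(BJ)/def2-SVP in the gas phase that comes to 17.6 kcal/mol.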